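In `COc1ccccc1[C@@H:4]1[CH2:7][C:2](=O)[N:6]1C>>COc1ccccc1[CH:4]=[CH2:7].C[N:6]=[C:2]=O`, the bonds C7-C2 and C4-N6 have to break, and C7-C4 and N6-C2 each rise to a double bond. The step drawn here, read from left to right, is a [2+2] cycloreversion of a beta-lactam to an alkene and an isocyanate.

What is the starting molecule? It is the single species `COc1ccccc1[C@@H:4]1[CH2:7][C:2](=O)[N:6]1C`, and its four-membered ring runs from C2 through C7, C4 and N6 back to C2. The two bonds that break lie opposite each other in this ring: C7-C2 on one side, C4-N6 on the other. The remaining two ring bonds, C7-C4 and N6-C2, are drawn single here, and they stay in place as links between the same atoms.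

What sits at each reacting atom? C2 is the carbonyl carbon of the lactam and bears a doubly bonded oxygen. N6 carries a methyl group and no hydrogen. C7 is a methylene carbon with two hydrogens. C4 is the one stereocentre of the molecule: it bears a hydrogen and an aryl ring, a benzene ring with a methoxy group on the carbon next to the one joined to C4. The aryl ring and its methoxy group hold none of the bonds that change.

What comes out? The four-membered ring is gone, and two molecules stand in its place. One is the alkene `[CH2:7]=[CH:4]c1ccccc1OC`, with C4 holding its hydrogen and the aryl ring and C7 now a methylene end. The other is the isocyanate `C[N:6]=[C:2]=O`, with C2 doubly bonded to both N6 and its oxygen, and N6 holding the methyl group.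

Gas phase, electronic energies, barriers from the reactant at its lowest located minimum; the geometries come from B3LYP-D3(BJ)/def2-SVP.

45.6 kcal/mol at B3LYP/def2-SVP, 46.9 kcal/mol at B3LYP-D3(BJ)/def2-SVP: this step's barrier moves by +1.3 kcal/mol between the two. Over 42 steps of the class, computed alike, that change has a median of 0.0 kcal/mol; its middle eight tenths run from -0.4 kcal/mol to +0.3 kcal/mol: this step lies over the upper end of that span. Between B3LYP/def2-SVP and B3LYP-D3(BJ)/def2-SVP the class's median move is small, 0.0 kcal/mol: on a next step of this class computed alike it is the allowance that counts: 0.4 kcal/mol around the barrier at B3LYP/def2-SVP with the median added, as in eight of ten or more of these steps. For this step the sum did not come within the allowance: 45.6 kcal/mol, 1.3 kcal/mol from its barrier at B3LYP-D3(BJ)/def2-SVP.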